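The bonds to make and break, atom by labelled atom, come from this drawing: `C/[CH:3]=[CH:5]/C.C[C:7](=[O:6])[O:1][OH:8]>>C[C@@H:3]1[C@@H:5](C)[O:8]1.C[C:7]([OH:6])=[O:1]`. The step drawn here, read from left to right, is an epoxidation of an alkene by a peracid (the Prilezhaev reaction). New on the product side are C3-O8, C5-O8 and H8-O6; gone are O8-H8 and O8-O1. The alkene on the left has a trans double bond between C3 and C5, and each of these carbons carries a methyl group and a hydrogen. Its partner is peracetic acid: C7 bears a methyl group, a double bond to O6 and a single bond to O1, and O1 is joined to O8, which carries H8. One product is an epoxide, a three-membered ring with a methyl group on each ring carbon. In it, C3-C5 drops to a single bond and O8 is the ring oxygen. The other product is acetic acid, where O1-C7 rises to a double bond, C7-O6 drops to a single bond, and O6 carries the former H8. Each reaction energy is taken between the separate, relaxed molecules of the two sides; the comparison is of electronic energies in the gas phase; both levels are run on one set of geometries, from B3LYP-D3(BJ)/def2-SVP. From B3LYP-D3(BJ)/def2-SVP to ωB97M-V/def2-TZVP this step's reaction energy goes from -50.1 kcal/mol to -52.1 kcal/mol; the shift is -2.0 kcal/mol. In this class, with 503 steps counted, the median shift is -2.0 kcal/mol and eight of ten fall between -2.8 kcal/mol and -1.4 kcal/mol; among those counted, this step lies inside that span. With a further step of this class in hand, the estimate of the reaction energy at ωB97M-V/def2-TZVP is the value at B3LYP-D3(BJ)/def2-SVP less 2.0 kcal/mol; the margin is 0.8 kcal/mol (how far the span above reaches from its median); it is the shift's spread that the margin measures: how near either level comes to the true value is another matter. On this step -50.1 kcal/mol less 2.0 kcal/mol gives -52.1 kcal/mol, which is the value computed at ωB97M-V/def2-TZVP to the tenth.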